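`O=[C:7]=[C:8](F)F.[CH:1]#[CH:4]>>O=[C:7]1[C:8](F)(F)[CH:4]=[CH:1]1`

`CCC[C:8](CCC)=[C:7]=O.[CH:1]#[CH:4]>>CCC[C:8]1(CCC)[C:7](=O)[CH:1]=[CH:4]1`

Read from left to right, both reactions drawn here are of one class: each is a [2+2] cycloaddition of a ketene with an alkyne to a cyclobutenone.

The single change between the two structures is the pair of groups on C8 of the ketene: two fluorine atoms in the fluoro member, two propyl chains in the propyl member. Each ketene is a cumulated chain of oxygen, C7 and C8, with C7 doubly bonded to both neighbours; the fluoro member's ketene is difluoroketene, the propyl member's is dipropylketene. The partner in both members is ethyne, whose two carbons, C1 and C4, each carry one hydrogen and are joined by a triple bond. In both reactions two bonds form, C8-C4 and C7-C1, and none breaks. C8-C7 drops to a single bond. C1-C4 drops to a double bond. The carbon-oxygen double bond on C7 stays as drawn. The changed groups stand directly on C8, an atom that gains a bond; they stay attached to it, and they take part in neither new bond. The products are four-membered rings with a ketone carbon. The ring in each runs C7, C8, C4, C1 and back to C7, with C8 as the saturated ring carbon and the ring double bond between C4 and C1.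

The geometries come from B3LYP-D3(BJ)/def2-SVP for both levels; which barrier is the lower is said only for gaps over 1.0 kcal/mol; the zero of both barriers is the separated molecules; all barriers here are electronic energies in the gas phase.

At M06-2X/def2-TZVP the barrier is 10.7 kcal/mol for the fluoro member and 34.2 kcal/mol for the propyl member; the fluoro member's is the lower by 23.5 kcal/mol.

The barriers at ωB97M-V/def2-TZVP are 11.1 kcal/mol for the fluoro member and 33.6 kcal/mol for the propyl member: the fluoro member has the lower one, by 22.5 kcal/mol.

Between M06-2X/def2-TZVP and ωB97M-V/def2-TZVP the two barriers move by +0.4 kcal/mol (the fluoro member) and -0.6 kcal/mol (the propyl member); the gap between the two, counted as the propyl member's barrier less the fluoro member's, changes from +23.5 kcal/mol to +22.5 kcal/mol, by 1.0 kcal/mol.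

Among 68 counted pairs that 57 reactions of the class form, a gap moves by 0.5 kcal/mol in the median where a barrier moves by 0.6 kcal/mol (sizes alone), and by 1.2 kcal/mol or less in eight pairs of ten; among the 56 pairs with a called gap at M06-2X/def2-TZVP the order is the same at ωB97M-V/def2-TZVP for 56, the other way round for none and too close to call for none; this pair is one of those counted.

If a further pair of this class is in question, the gap at M06-2X/def2-TZVP carries over to ωB97M-V/def2-TZVP as it is, within 1.2 kcal/mol in eight cases of ten; a barrier by itself moves by 0.6 kcal/mol in the median, more than a gap (0.5 kcal/mol) but less than twice as far; none of these numbers says how accurate either level is.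

With 1.0 kcal/mol, the move of this pair's gap lies within the 1.2 kcal/mol that eight of ten keep; and the order stands: the lower barrier is the fluoro member's at M06-2X/def2-TZVP and at ωB97M-V/def2-TZVP.

How often such an estimate holds was counted on some computed cases of the class; for further cases it may hold less often.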